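A: What happens to the bonds in this rearrangement, and how high is its barrier?

B: Begin with the ring of atoms in which the bonds change, and look for it in the reaction as drawn: `Fc1ccc([C@H:1]([O:9][CH:8]=[CH2:4])[CH:6]=[CH2:2])cc1>>Fc1ccc(/[CH:1]=[CH:6]/[CH2:2][CH2:4][CH:8]=[O:9])cc1`. At the transition state the reacting atoms form a ring of six atoms, a chair, and those six are C1, O9, C8, C4, C2 and C6. Walk along them in the reactant. C1 is the stereocentre, and it carries a hydrogen, the fluorophenyl ring, O9 and C6. O9 is an ether oxygen, joined to C1 on one side and to C8 on the other. C8 and C4 make up a vinyl group, with C4 as its methylene end. C6 and C2 make up a second vinyl group, with C2 as its methylene end. The chain therefore runs from C4 through C8, O9, C1 and C6 to C2, and its two ends are unconnected in the reactant.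

Now read the product against that chain. C4-C2 forms, the one new bond of the step, and it joins the two methylene ends. O9-C1 breaks, the one bond that is lost. Four other bonds change order. C8-O9 rises to a double bond, and O9 becomes the oxygen of an aldehyde whose carbon is C8. C4-C8 drops to a single bond. C6-C2 drops to a single bond as well. C1-C6 rises to a double bond, drawn trans, and it stands directly on the fluorophenyl ring. C1 is now an alkene carbon and no stereocentre. The six atoms form an open chain that ends in the aldehyde. Nothing enters or leaves: the product is an isomer of the reactant, each hydrogen stays on its carbon, and the fluorophenyl ring comes through unchanged. All of these changes belong to the same step, and that step has one barrier.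

No structure was relaxed in a solvent: each number there rests on single points at the gas-phase geometries and is set against the gas phase; energies are electronic, at B3LYP-D3(BJ)/def2-SVP, the barrier counted from the minimum at the reactant end of the path; 0.5 kcal/mol or less counts as about the same. The calculation gives a barrier of 22.6 kcal/mol in the gas phase. In acetonitrile the conductor-like model lowers the barrier by 1.5 kcal/mol and SMD lowers it by 1.5 kcal/mol. In toluene the conductor-like model lowers the barrier by 0.8 kcal/mol and SMD lowers it by 1.0 kcal/mol. Acetonitrile leaves the barrier 0.7 kcal/mol below where toluene leaves it, both in the conductor-like model. The charges are IAO charges. The labelled atoms are, as drawn, C1, the carbon that bears the fluorophenyl ring, the oxygen O9, and the carbons C8, C4, C2 and C6; at them C4-C2 forms, O9-C1 breaks, C8-O9 and C1-C6 rise to double bonds, and C4-C8 and C6-C2 drop to single bonds. The labelled atoms bear about as much charge, whatever its sign, at the transition state as at the reactant end of the path: within 0.10 e. Of every 100 of the 8,461 steps computed alike whose labelled atoms bear about as much charge, signs aside, at the transition state, within 0.10 e, acetonitrile in the conductor-like model lowers the barrier in 54, leaves it about the same in 33 and raises it in 13: this step is one of the 54 with the lower barrier; in SMD acetonitrile lowers this step's barrier.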